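What becomes of this formate ester when it splits into two small molecules, and how high is the barrier of that step?

Start with the groups in `C[CH2:2][CH:5](N)[O:4][CH:7]=O>>N[CH:5]=[O:4].C[CH2:2][CH:7]=O`: on the left, C5 carries an amino group, one hydrogen, the ester oxygen O4 and the methylene carbon C2 of an ethyl group. O4 joins C5 to C7, the formyl carbon, which bears one hydrogen and a doubly bonded oxygen. The steps classed with this one are steps that start from one molecule, taken from two public data sets and computed anew; they share one pattern of bonds with it: a carbon-carbon bond forms, a carbon-carbon bond breaks, a carbon-oxygen bond breaks and a carbon-oxygen single bond becomes a double bond. The class takes in which changing bonds share an atom and leaves out all else in a structure; in size the members go up to 10 non-hydrogen atoms.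

Now the step itself, which starts from this one molecule. C2 has a methyl group as its other carbon neighbour, and it is the carbon that changes partners: C5-C2 breaks and C2-C7 forms. O4 has two carbon neighbours in the reactant: C7-O4 breaks, and C5-O4 rises to a double bond. At the saddle point the reacting atoms C2, C5, O4 and C7 form a ring of four atoms. The products are two separate molecules. In formamide, `N[CH:5]=[O:4]`, C5 now bears the amino group, one hydrogen and O4 as a doubly bonded oxygen. In propanal, `C[CH2:2][CH:7]=O`, C7 now bears the ethyl group through the new bond to C2, along with its hydrogen and its oxygen.

B3LYP-D3(BJ)/def2-SVP for energies, geometries and harmonic frequencies alike, an ideal gas at 298.15 K and 1 atm; in this class one molecule passes through the saddle point, and barriers count from the minimum at the reactant end of the path. Zero-point energy, thermal enthalpy and entropy all change on the way up; the first two changes, and minus the temperature times the third, make the electronic barrier a free energy of activation. The electronic barrier of this step, 71.6 kcal/mol, becomes 69.0 kcal/mol in free energy: the correction amounts to -2.6 kcal/mol. Four in five of 101 counted steps of the class show a correction from -4.7 kcal/mol to -1.3 kcal/mol, median -2.6 kcal/mol; this step's correction lies inside that range. On a further step of the class take 2.6 kcal/mol off the electronic barrier and keep a margin of 2.1 kcal/mol: that held in at least four of five counted steps. On this step the rule predicts 69.0 kcal/mol, the calculation finds 69.0 kcal/mol, 0.0 kcal/mol away, inside the margin.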